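A: Start from the drawing, `N[O:9][CH2:8][CH:7](N)[CH:2]=O`. C2 is the aldehyde carbon. It is bonded to C7, which carries an amino group. C7 is bonded to the methylene C8, and C8 to the oxygen O9, which carries an amino group of its own.

B: And the products?

A: `N[CH:7]=[CH2:8]` and `N[O:9][CH:2]=O`. C2-O9 forms, C7-C2 breaks and C8-O9 breaks. C7-C8 rises to a double bond. The reacting atoms C2, C7, C8 and O9 form a ring of four atoms at the transition state.

B: What would one say of this from the structures alone?

A: A forecaster expected a four-membered arrangement to be a costly way of moving an oxygen while a carbon-carbon bond is cut. It reasoned that the two amino groups would help somewhat, and it thought that they could not rescue the topology.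

B: And the sequence?

A: The forecaster pictured O9 closing onto the aldehyde carbon as the opening motion, so C2-O9 should change before C7-C2. It expected C8-O9 to give way only afterwards. The forecaster inferred from this a path in two stages, addition and then fragmentation. It judged that the transition state would be central.

B: Then let us walk the path. Conventions before anything else.

A: On the energies, what follows is electronic energy at B3LYP-D3(BJ)/def2-SVP in the gas phase wherever nothing else is named, with each barrier counted from the minimum at the reactant end of the path. On the bonds, by bond order is meant the Wiberg bond order in the IAO basis.

B: Where do the three bonds stand near the reactant end?

A: Look at the distance from O9 to C2 and at the two bonds on either side of C7 and C8: at 3% of the stretch of the path in which the bonds change the electronic energy at B3LYP-D3(BJ)/def2-SVP in the gas phase is 10.8 kcal/mol above the minimum at the reactant end of the path, with C2-O9 at 2.13 Å (bond order 0.13), C7-C2 at 1.55 Å (0.92), C8-O9 at 1.45 Å (0.93).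

B: Now the top. How high is it?

A: The path crests with a 56.7 kcal/mol barrier in electronic energy above the minimum at the reactant end of the path at B3LYP-D3(BJ)/def2-SVP in the gas phase. On the same geometries the second method yields a 60.1 kcal/mol barrier in electronic energy above the minimum at the reactant end of the path at ωB97M-V/def2-TZVP//B3LYP-D3(BJ)/def2-SVP in the gas phase.

B: Set against the blind number?

A: The blind forecast of 48.0 kcal/mol for the barrier in electronic energy above the minimum at the reactant end of the path at B3LYP-D3(BJ)/def2-SVP in the gas phase lies 8.7 kcal/mol under the calculated value.

B: Where along the bond changes does that top lie?

A: In the calculation, the transition state comes at 62% of the stretch of the path in which the bonds change. As to its position, the blind forecast that the transition state would be central holds: judged by how far the bond changes have come, the transition state is central.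

B: Which bond changes when?

A: Take the marks one by one: C2-O9 reaches half of its change at 54% of the stretch of the path in which the bonds change, and C8-O9 reaches half of its change at 54% of that stretch. For the carbon-carbon bond, C7-C2 reaches half of its change at 64% of that stretch. By these marks, the guess that C8-O9 would give way only afterwards does not hold.

B: And at the top itself?

A: There, at the transition state, C8-O9 is further along than C7-C2.

B: What does that leave for the sequence of C2-O9 and C7-C2?

A: Concerning that pair, the blind forecast that C2-O9 would change before C7-C2 along the path has the numbers leaning its way: they put C2-O9 ahead, though not by enough on every measure for a firm call.

B: How many stages does the path have?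

A: The forecast that the path would run in two stages does not hold: the path has a single stage.

B: Finish at the product end. What is there to look at?

A: The same three distances, now with the two fragments in view: at 98% of the stretch of the path in which the bonds change the electronic energy at B3LYP-D3(BJ)/def2-SVP in the gas phase is 24.2 kcal/mol above the minimum at the reactant end of the path, with C2-O9 at 1.38 Å (bond order 1.03), C7-C2 at 2.26 Å (0.08), C8-O9 at 2.32 Å (0.01).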